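The molecule is an open chain: a methyl ketimine carbon is joined through a methylene group to an iminium carbon-nitrogen double bond, whose nitrogen carries a carbanion carbon with an amino group. The labelled reaction is `[H]/N=[C:8](/C)[CH2:6]/[CH:2]=[NH+:4]\[CH-:5]N>>[H]/N=[C:8](/C)[CH:5](N)[NH:4][CH:2]=[CH2:6]`. As drawn, C5-C8 forms and C8-C6 breaks, which leaves a vinyl group on the nitrogen.

Atom by atom, the IAO charge, at B3LYP-D3(BJ)/def2-SVP, in e at the reactant end of the path, then at the transition state, then at the product end: C5 -0.13, -0.02, 0.08; C8 0.19, 0.17, 0.17; C6 -0.28, -0.29, -0.40; C2 -0.23, -0.07, -0.03; N4 -0.09, -0.18, -0.34.

C2 is the iminium carbon of the drawing, placed between the methylene carbon C6 and the nitrogen N4. In the calculation, on the way to the transition state C2 has become more positive by 0.16 e: the largest such shift among the labelled atoms. C2 sits next to C8-C6, joined to its C6 end, and lies two bonds away from the C5 end of C5-C8.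

By the transition state about half of the shift in charge on the labelled atoms has taken place.

Summed without regard to sign, the charge on the labelled atoms is smaller at the transition state than at either end of the path.

Once more in the order reactant end of the path, transition state, product end, the bonds that change have these Wiberg orders (IAO basis, at B3LYP-D3(BJ)/def2-SVP): C5-C8 0.02, 0.49, 0.94; C8-C6 0.97, 0.81, 0.01; C5-N4 1.36, 1.10, 0.99; C2-C6 1.05, 1.16, 1.83. The iminium bond C2-N4 also changes, from double to single as drawn.

C5-C8 joins the carbanion carbon that bears the amino group to the ketimine carbon that bears the methyl group. C8-C6 is the link from that same ketimine carbon to the methylene group. For these two bonds, among the bonds that form or break the one furthest along at the transition state is C5-C8, which forms, at 51% of its change in bond order; the one least far along is C8-C6, which breaks, at 17%.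

The synchronicity at the transition state is 0.49: it is counted only over the bonds that form or break (C5-C8 and C8-C6), not over those that only change their order, and 1 would mean that all of them have gone through the same share of their change in bond order.

For the passage of the ketimine carbon C8 from the methylene carbon to the carbanion carbon, the computed path has a barrier of 19.2 kcal/mol in electronic energy above the minimum at the reactant end of the path at ωB97M-V/def2-TZVP//B3LYP-D3(BJ)/def2-SVP in the gas phase.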